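`CC(C)(C)/[CH:6]=[CH:7]\[CH2:4][N:2]=[N+:8]=[N-:1]>>CC(C)(C)[C@H:6]([CH:7]=[CH2:4])[N:1]=[N+:8]=[N-:2]`

`Cl/[CH:6]=[CH:7]\[CH2:4][N:2]=[N+:8]=[N-:1]>>Cl[C@@H:6]([N:1]=[N+:8]=[N-:2])[CH:7]=[CH2:4]`

One class holds both reactions shown: taken from left to right as drawn, either one is a [3,3]-sigmatropic shift of an allylic azide (Winstein rearrangement).

One group separates the two structures: the tert-butyl member has a tert-butyl group on C6, and the chloro member has a chlorine atom there. In both members the left-hand side is an allylic azide. Its methylene carbon C4 holds the azide through N2 and is singly bonded to C7, while C7 and C6 share the double bond. N1 is the free end of the azide and carries the formal negative charge. On the right-hand side the azide stands on C6 through N1, and C7 and C4 form a vinyl unit with C4 as its methylene end. N2 is now the free end of the azide and carries the formal negative charge. In both reactions the right-hand side has the new N1-C6 bond, and the N2-C4 bond is gone. C4-C7 rises to a double bond and C7-C6 drops to a single bond. The changed group sits directly on C6, an atom whose bonds change, on both sides. On the left-hand side C6 is an alkene carbon at the end of the allyl chain remote from the azide. On the right-hand side C6 is a saturated carbon that bears the group, N1, C7 and a hydrogen.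

The same structures, those optimised at B3LYP-D3(BJ)/def2-SVP, are used at both levels; lower means further towards the negative; at 1.0 kcal/mol or less apart, two reaction energies are too close to call; both reaction energies are defined alike: the difference between the reactant and the product, each at its lowest located minimum, with the left-hand side subtracted; the reaction energies compared are electronic ones, for the gas phase.

The reaction energies at B3LYP-D3(BJ)/def2-SVP are -3.2 kcal/mol (the tert-butyl member) and 0.3 kcal/mol (the chloro member); the two differ by 3.5 kcal/mol, with the tert-butyl member the lower.

The tert-butyl member has a reaction energy of -2.8 kcal/mol at B3LYP-D3(BJ)/def2-TZVP, the chloro member one of -0.1 kcal/mol, so that the tert-butyl member lies 2.7 kcal/mol lower.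

The chloro member's reaction energy less the tert-butyl member's equals the energy of an exchange on paper, in which the chloro member's reaction runs forwards and the tert-butyl member's backwards.

Putting B3LYP-D3(BJ)/def2-TZVP in place of B3LYP-D3(BJ)/def2-SVP shifts the tert-butyl member's reaction energy by +0.4 kcal/mol and the chloro member's by -0.4 kcal/mol; with its sign, the difference is +3.5 kcal/mol before and +2.7 kcal/mol after the change, 0.8 kcal/mol apart.

Within the class (106 counted pairs from 82 reactions), a reaction energy shifts by 0.3 kcal/mol in the median, a difference by 0.4 kcal/mol (sizes only); eight in ten differences change by 0.9 kcal/mol at most; ranking is possible at B3LYP-D3(BJ)/def2-SVP for 82 pairs: at B3LYP-D3(BJ)/def2-TZVP the ranking comes out the same in 80, opposite in none, too close to call in 2; that count includes this pair.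

If the pair is a new one of this class, no correction is applied: the difference at B3LYP-D3(BJ)/def2-SVP is taken over at B3LYP-D3(BJ)/def2-TZVP, and eight times out of ten that misses by 0.9 kcal/mol or less; in 80 of the 82 ranked pairs the lower member stays the same; single reaction energies are shifted no more than differences in this class: 0.3 kcal/mol against 0.4 kcal/mol in the median; agreement between the two settings is counted; the accuracy of either level is a separate matter.

Held against that rule, this pair's difference changes by 0.8 kcal/mol, within the rule's 0.9 kcal/mol; and the tert-butyl member keeps the lower reaction energy from B3LYP-D3(BJ)/def2-SVP to B3LYP-D3(BJ)/def2-TZVP.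

How often such an estimate holds was counted on some computed cases of the class; for further cases it may hold less often.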